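The bonds to be made and broken all stand in this drawing: `C[N:8](O)[C:7](=[O:4])[CH:1](O)CO>>[O+:4]#[C-:7].C[N:8](O)[CH:1](O)CO`. A carbon-nitrogen bond forms, a carbon-carbon bond breaks, a carbon-nitrogen bond breaks and a carbon-oxygen double bond becomes a triple bond: this step and the other members of its class, steps that start from one molecule, taken from a public data set and computed anew, share this pattern of bonds. Of a structure only the changing bonds, and which of them have an atom in common, decide on membership; 10 non-hydrogen atoms is the largest member's size.

The starting molecule is an amide on a three-carbon chain. C7 is the carbonyl carbon, double-bonded to O4, and its two other neighbours are N8 and C1. N8 is the amide nitrogen: besides C7 it carries a methyl group and a hydroxy group, and it bears no hydrogen. C1 is the carbon next to the carbonyl group. Besides C7 it carries a hydroxy group, one hydrogen and a hydroxymethyl group, which is the end of the chain. The drawn molecule has no formal charges.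

In this step C7 is cut out of the chain at both of its single bonds: C1-C7 breaks and N8-C7 breaks. C1-N8 forms, joining two atoms that the carbonyl carbon held apart. At the saddle point C1, C7 and N8 make a three-membered ring, and O4 lies outside it. C7-O4 rises to a triple bond.

One molecule gives two. One product is carbon monoxide, made of C7 and O4 alone and drawn with a formal minus charge on C7 and a formal plus charge on O4. The other product carries the new C1-N8 bond: N8 now bears C1 where it bore C7, and C1 now bears N8 where it bore C7.

One level throughout, B3LYP-D3(BJ)/def2-SVP, geometries and harmonic frequencies included; 298.15 K, an ideal gas at 1 atm; in this class one molecule passes through the saddle point; each barrier is taken from the minimum at the reactant end of the path. To the electronic barrier are added the changes in zero-point energy and thermal enthalpy and the entropy term, which is minus the temperature times the change in entropy. The electronic barrier of this step, 81.4 kcal/mol, becomes 79.4 kcal/mol in free energy: the correction amounts to -2.0 kcal/mol. In the 61 steps counted for this class the median correction is -2.4 kcal/mol, four in five from -3.4 kcal/mol to -1.4 kcal/mol; this step's correction lies inside that range. With 2.4 kcal/mol taken off, the electronic barrier met the barrier in free energy within 1.0 kcal/mol in at least four of five counted steps; the same serves for a further step of the class. Here: 79.0 kcal/mol with the median correction, 79.4 kcal/mol by the calculation: 0.4 kcal/mol apart, inside the margin.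

How often such an estimate holds was counted on some computed cases of the class; for further cases it may hold less often.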